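The forecaster could see the drawn structures, the list of bonds that change, and the kind of calculation that was asked for. It could see no energy, no length and no bond order. The reaction as drawn is `[H]/N=[CH:5]\[CH2:2][CH:7](OC)[N:8]=C>>[H]/N=[CH:5]\[N:8]=C.CO[CH:7]=[CH2:2]`. The reactant `[H]/N=C\CC(N=C)OC` gives two products, `[H]/N=C\N=C` and `C=COC`.

Reading the labels off the drawing is simple enough. In the reactant C5 is bonded to C2, C2 to C7, and C7 to N8; C7 also bears the methoxy group. In the products C5 is bonded to N8, and C2 and C7 sit in the other molecule, joined by a double bond. So C5-N8 forms, C2-C5 breaks and C7-N8 breaks. The four reacting atoms make a ring of four at the saddle point.

The forecaster reasoned that a four-membered array of this kind is poorly served by orbital overlap, so that the barrier should be high. It expected the methoxy group to help by donating into C7 while that carbon gives up its nitrogen. It also thought that the imine on C5 would ease the making of the new bond to N8. Both effects, in the forecaster's view, should bring the barrier down somewhat. The forecaster judged the overall reaction to be close to thermoneutral, and it concluded that the transition state should therefore be central. On the geometry, the forecaster expected the new carbon-nitrogen bond to be still long at the saddle point. It reasoned that the bond from C7 to N8 should already be clearly stretched with the help of the methoxy group.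

Now to what the calculation gives for the geometry. The saddle point shows C5-N8 at 1.51 Å and C2-C5 at 2.10 Å and C7-N8 at 1.55 Å at the transition state.

To judge how much each bond has changed, lengths alone are a rough guide, and bond orders help. A word on definitions: the charges are IAO charges and the bond orders are of Wiberg's kind, in the IAO basis, at B3LYP-D3(BJ)/def2-SVP on the data set's geometries. The calculation gives a bond order of 0.85 for C5-N8 at the transition state and a bond order of 0.80 for C7-N8. For the two carbon-carbon bonds of the ring it gives a bond order of 0.38 for C2-C5 and a bond order of 1.07 for C7-C2. On the share of change for the new bond: C5-N8 has made 76% of its change in bond order. On the two breaking bonds: C2-C5 has made 62% of its change in bond order, and C7-N8 has made 20% of its change in bond order. Set against each other, C2-C5 is further along than C7-N8 at the transition state. Over the whole set, on average the three forming and breaking bonds stand at 52% of their change in bond order at the transition state. The calculation also gives a synchronicity of 0.69 at the transition state.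

The charges tell where the electrons sit in this ring. The calculation puts -0.40 e on C2 at the transition state and 0.20 e on C7.

Next the energies, and a word on bookkeeping: barriers are counted from the reactant as the data set optimised it on its own; unless something else is named they are given in electronic energy, in the gas phase, at B3LYP-D3/TZVP. The saddle point and the energies, at B3LYP-D3/TZVP, come from the RGD1 data set, which assigned the saddle point to this reaction with a trained classifier and reports no path followed from it at a DFT level; ours, on the data set's geometries, are the bond orders and charges, at B3LYP-D3(BJ)/def2-SVP. For the forward step the calculation gives a barrier of 60.9 kcal/mol in electronic energy at B3LYP-D3/TZVP in the gas phase (above the reactant as the data set optimised it on its own). For the balance of the two sides it gives a reaction energy in electronic energy at B3LYP-D3/TZVP in the gas phase (between the molecules of the two sides, each as the data set optimised it on its own) that comes to 16.4 kcal/mol. At this level, and counted this way, the calculation puts the reaction further uphill than the forecaster's guess of close to thermoneutral. For the way back, from the two products, it gives a 44.5 kcal/mol reverse barrier in electronic energy at B3LYP-D3/TZVP in the gas phase (above the separate products, each as the data set optimised it on its own).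

That leaves the verdicts, item by item. On the barrier: the blind forecast of 48.0 kcal/mol for the barrier in electronic energy at B3LYP-D3/TZVP in the gas phase (above the reactant as the data set optimised it on its own) was 12.9 kcal/mol too low. On the new bond: the blind forecast of 2.05 Å for C5-N8 at the transition state was 0.54 Å too long. On the carbon-nitrogen bond that breaks: the forecast of 1.95 Å for C7-N8 was 0.40 Å too long. On the position of the saddle point: the blind forecast that the transition state would be central holds: this is a central transition state.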